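In `COC(=O)CS[C:5]([O:6][CH2:2][CH:7]=[CH2:9])=[S:8]>>COC(=O)CS[C:5](=[O:6])[S:8][CH2:9][CH:7]=[CH2:2]`, S8-C9 forms and O6-C2 breaks: the thione sulfur S8 takes up the vinyl end C9 of the allyl chain, and the oxygen O6 gives up its methylene carbon C2. The reactant is a xanthate ester. Its central carbon C5 carries the doubly bonded S8, the oxygen O6 and a second sulfur; that sulfur bears a methylene group with a methyl ester on it, and O6 bears the allyl chain, in which C2 is joined to C7 and C7 is doubly bonded to C9. At the saddle point, S8, C5, O6, C2, C7 and C9 make up a ring of six atoms with the shape of a boat. C5-O6 rises to a double bond and S8-C5 drops to a single bond. In the allyl chain, C2-C7 rises to a double bond and C7-C9 drops to a single bond. In the product, C5 bears a carbonyl oxygen and two sulfurs, S8 bears the allyl chain through C9, and C2 is the new terminal methylene.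
We have computed 33 reactions of this reaction's class ourselves and counted them into a card (the numbers of one class's reactions, counted together); as drawn, each of them is a [3,3] rearrangement of an O-allylic thiono compound to the S-allylic thiolo compound, drawn as one step; all of them start from an O-allyl xanthate whose allyl part bears no group; for each the path counted is the one that passes through a boat-shaped saddle point. The level is ωB97M-V/def2-TZVP//B3LYP-D3(BJ)/def2-SVP in the gas phase, the energies are electronic, and a barrier counts from the minimum at the reactant end of the path. With 30.0 kcal/mol as their median, eight of ten of the card's barriers fall between 27.8 kcal/mol and 31.2 kcal/mol. As an estimate for a member left out, the median of the others has a mean absolute error of 1.2 kcal/mol; for 85% of the members it lies within two kcal/mol. This reaction's own estimate, made without it, is 30.0 kcal/mol. This reaction's calculated barrier is 28.6 kcal/mol. This barrier lies inside the span in which eight of ten of the card's barriers lie. At 1.4 kcal/mol too high, the estimate's miss is about as large as the card's mean error of 1.2 kcal/mol. At the saddle point, for S8-C9 the card's middle eight tenths run from 2.58 Å to 2.69 Å, the card's estimate is 2.60 Å, the calculated length 2.68 Å; for O6-C2 the card's middle eight tenths run from 1.90 Å to 1.93 Å, the card's estimate is 1.90 Å, the calculated length 1.94 Å.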